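What has to happen to the bonds in `C[C:3](=[O:2])[N:4](c1ccc(F)cc1)[SiH3:5]>>C/[C:3]([O:2][SiH3:5])=[N:4]\c1ccc(F)cc1`?

Two bonds are at stake: Si5-O2 has to be made, and Si5-N4 has to be broken. As drawn, from left to right, this step is a 1,3-shift of a silyl group from nitrogen to oxygen. Let us go through the two molecules atom by atom. On the left stands `C[C:3](=[O:2])[N:4]([SiH3:5])c1ccc(F)cc1`, an amide whose nitrogen carries a silyl group. N4 has three partners there: the carbonyl carbon C3, the silicon Si5, and a benzene ring with fluorine at the position opposite N4. C3 also has three partners: a methyl group, N4, and O2, to which it is double-bonded. O2 is bonded to C3 alone, and Si5 carries three hydrogens beside N4. On the right stands `C/[C:3](=[N:4]\c1ccc(F)cc1)[O:2][SiH3:5]`, an imidate whose oxygen carries the silyl group. O2 now has two partners, C3 and Si5. N4 also has two partners, C3 and the fluorinated benzene ring, and it has no bond to silicon. Between these atoms the drawing shows a second change: C3-O2 drops to a single bond, and N4-C3 rises to a double bond. The methyl group, O2 and N4 are the three partners of C3 on this side.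

A reaction energy is the difference between the reactant and the product, each at its lowest located minimum; electronic energies in the gas phase are used throughout; one set of geometries, optimised at B3LYP-D3(BJ)/def2-SVP, serves both levels. From B3LYP-D3(BJ)/def2-SVP to B3LYP-D3(BJ)/def2-TZVP this step's reaction energy goes from 3.1 kcal/mol to 1.4 kcal/mol; the shift is -1.7 kcal/mol. Over 198 counted steps of this class, shifts run from -2.3 kcal/mol to -1.5 kcal/mol in eight cases of ten, with a median of -1.7 kcal/mol; this step is among those counted and lies inside that span. On a further step of the class, the class's rule gives that step's reaction energy at B3LYP-D3(BJ)/def2-TZVP as the one at B3LYP-D3(BJ)/def2-SVP less 1.7 kcal/mol, usually to within 0.6 kcal/mol, that span's farthest reach from its median; the margin tells how well the one level can stand in for the other in this class, not how accurate either is. Worked on this step, 3.1 kcal/mol less 1.7 kcal/mol makes 1.4 kcal/mol: the value at B3LYP-D3(BJ)/def2-TZVP, to the tenth.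

How often such an estimate holds was counted on some computed cases of the class; for further cases it may hold less often.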